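`CC/[CH:5]=[N+:3](/C)[CH2-:9].CO[C:8]#[CH:7]>>CC[C@@H:5]1[N:3](C)[CH2:9][C:8](OC)=[CH:7]1`

`C[N+:3](=[CH2:5])[CH2-:9].CO[C:8]#[CH:7]>>CO[C:8]1=[CH:7][CH2:5][N:3](C)[CH2:9]1`

Taken from left to right as drawn, the one reaction is a 1,3-dipolar cycloaddition of an azomethine ylide to an alkyne and so is the other.

The single change between the two structures stands at C5: the ethyl member has an ethyl group on this carbon, and the hydrogen member has a hydrogen atom in its place. On the left-hand side of each reaction stand two separate molecules. One is the azomethine ylide, in which C5 is double-bonded to a positively charged N3, and N3 is bonded to C9, a negatively charged methylene end. The other is the alkyne with a methoxy group on C8. On the right-hand side of each reaction stands one neutral molecule, a five-membered ring of C5, N3, C9, C8 and C7. In both members the right-hand side has two bonds that the left-hand side has not, C5-C7 and C9-C8. The C5-N3 double bond drops to a single bond, and the C7-C8 triple bond drops to a double bond. The formal charges on N3 and C9 are gone. On both sides of each reaction, the changed group is bonded directly to C5, an atom whose bonds change. In the ethyl member's product, C5 is a stereocentre as drawn.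

Lower means more negative or less positive, and a lower member is named only where the two differ by more than 1.0 kcal/mol; only the level changes; the reaction energies stay electronic and in the gas phase; the same structures, those optimised at B3LYP-D3(BJ)/def2-SVP, are used at both levels; either member's reaction energy is a difference between the separate, relaxed molecules of the two sides: right-hand side less left-hand side.

The reaction energies at B3LYP-D3(BJ)/def2-SVP are -94.4 kcal/mol (the ethyl member) and -95.9 kcal/mol (the hydrogen member), so that the hydrogen member lies 1.5 kcal/mol lower.

At ωB97M-V/def2-TZVP the ethyl member shows a reaction energy of -96.5 kcal/mol, the hydrogen member one of -97.9 kcal/mol; the hydrogen member's reaction energy is the lower of the two, by 1.4 kcal/mol.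

The difference, the hydrogen member's reaction energy less the ethyl member's, is what a formal exchange would cost or give: the hydrogen member's reaction forwards together with the ethyl member's backwards.

The shifts from B3LYP-D3(BJ)/def2-SVP to ωB97M-V/def2-TZVP are -2.1 kcal/mol (the ethyl member) and -2.0 kcal/mol (the hydrogen member): the difference goes from -1.5 kcal/mol to -1.4 kcal/mol, a change of 0.1 kcal/mol.

In this class, where 545 pairs of 374 reactions are counted, 0.8 kcal/mol is the median size of a difference's change, 3.6 kcal/mol that of a reaction energy's shift; in eight pairs out of ten the change is 1.9 kcal/mol or less; ranking is possible at B3LYP-D3(BJ)/def2-SVP for 468 pairs: at ωB97M-V/def2-TZVP the ranking comes out the same in 447, opposite in none, too close to call in 21; this pair is part of that count.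

For a pair of the class that was not counted, take the difference as it stands at B3LYP-D3(BJ)/def2-SVP and use that value at ωB97M-V/def2-TZVP: eight pairs out of ten stay within 1.9 kcal/mol; the lower member stays the lower in 447 of 468 pairs that can be ranked; the 0.8 kcal/mol of a difference compares with 3.6 kcal/mol for a reaction energy on its own: at least double; what is measured is the change of level, not the error of either level.

This pair's own difference changes by 0.1 kcal/mol between the two settings, within the rule's 1.9 kcal/mol; the hydrogen member stays the lower member, at B3LYP-D3(BJ)/def2-SVP and at ωB97M-V/def2-TZVP.

How often such an estimate holds was counted on some computed cases of the class; for further cases it may hold less often.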